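The first thought on seeing `C(=O)(CCCC)Nc1c2cc(-c3ccccc3)n[n:2]c2[nH]n1.c1([CH2:6][Br:5])ccc(cc1)F>>c1cc(ccc1[CH2:6][n+:2]1nc(-c2ccccc2)cc2c(NC(CCCC)=O)n[nH]c12)F.[Br-:5]` goes to charge. The forecaster reasoned that two neutral molecules would become a cation and a bromide anion. It reasoned that charge would have to build up considerably before bromide left. It judged that only electrostatic attraction within the pair would help.

In kind, the step is an SN2 attack on an alkyl halide by a pyridine-type ring nitrogen. N2 is a ring nitrogen bonded to a second ring nitrogen and to a ring-fusion carbon, and C6 is the methylene carbon that carries Br5. In the product N2-C6 is a new bond, C6-Br5 is lost, and N2 bears a formal positive charge.

The forecaster judged that the neighbouring ring nitrogen would draw electron density from N2. It thought that the fused pyrazole ring and the acylamino group would donate a little in return. It expected the large polarizable framework to stabilise the positive charge. The forecaster reasoned that the benzylic carbon would bring the barrier down compared with a simple methyl halide, because the aromatic ring would delocalise the transition state. It expected the para fluorine to have little net effect. It expected dispersion between the two aromatic systems to lower the transition state further.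

For the geometry, the forecaster expected a product-like transition state. It expected C6-Br5 to be stretched well beyond its normal length there. It expected N2-C6 to be fairly advanced because of that product-like character. It also expected N2-C6 to remain clearly longer than the finished bond.

The neural network potential OrbMol v2 supplied both energies and geometries. For the energy, energies are gas-phase electronic energy, counted from the separated molecules, unless noted. The step comes out with a 23.3 kcal/mol barrier. The blind forecast of 20.0 kcal/mol for the barrier lies 3.3 kcal/mol under the calculated value. The path was traced from one starting conformer.

On the two changing bonds, GFN2-xTB provided the Wiberg bond orders and the charges. The computed saddle point carries an N2-C6 bond order of 0.37 at the saddle and a C6-Br5 bond order of 0.40.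

The lengths complete the comparison. For the finished bond, the calculation shows N2-C6 of length 1.49 Å at the path's end. Next comes N2-C6 at 1.94 Å at the saddle point. The guess of 2.08 Å for N2-C6 is 0.14 Å longer than the calculated value. For the bond to bromine, the computed geometries have a C6-Br5 length of 1.97 Å at the reactant end and C6-Br5 at 2.59 Å in the transition state. The guess of 2.50 Å for C6-Br5 is 0.09 Å shorter than the calculated value. The potential approximates ωB97M-V/def2-TZVPD.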